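Before any number, what can the structures themselves be trusted to show? The reaction as drawn is `C=[C:7](/[C:3](C)=[CH:2]\C)[N:1](C)N>>C=[C:7]1[C-:3](C)[C@@H:2](C)[N@@+:1]1(C)N`. C7 carries the methylene group and N1, and it is bonded to C3. C3 carries a methyl group and is doubly bonded to C2, which bears one hydrogen and a methyl group of its own. N1 bears a methyl group and an amino group.

On the product side, N1-C2 is a new bond and C3-C2 drops to a single bond. The product as drawn holds a four-membered ring with a methylene group outside it. Its formal charges are plus on N1 and minus on C3.

That much can be read without a calculation. The cost of the change cannot, and any figure for it belongs to a level. The saddle point and the minima on both sides were optimised at B3LYP-D3(BJ)/def2-SVP in gas phase, the geometry's own level. Single points on those geometries supply the other two levels, B3LYP/def2-SVP and M06-2X/def2-TZVP. Three questions stay open. How high is the barrier at the geometry's own level? What does each other level give for it? And what becomes of the reaction energy at each?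

As the convention for all that comes, unless something else is named, an energy here is an electronic energy at B3LYP-D3(BJ)/def2-SVP in the gas phase, and a barrier is counted from the minimum at the reactant end of the path. So what is the height of the saddle point? For this step the calculation finds a barrier of 60.9 kcal/mol in electronic energy above the minimum at the reactant end of the path at B3LYP-D3(BJ)/def2-SVP in the gas phase. And the other end of the path? Beside that barrier stands a 52.1 kcal/mol reaction energy in electronic energy between the minima at the two ends of the path at B3LYP-D3(BJ)/def2-SVP in the gas phase.

Is that figure tied to the level? The test begins with the level that has the same basis set. Here the calculation returns a barrier of 61.3 kcal/mol in electronic energy above the minimum at the reactant end of the path at B3LYP/def2-SVP//B3LYP-D3(BJ)/def2-SVP in the gas phase. The other end of the path comes out as a 52.6 kcal/mol reaction energy in electronic energy between the minima at the two ends of the path at B3LYP/def2-SVP//B3LYP-D3(BJ)/def2-SVP in the gas phase. What is the difference from the geometry's own level? Set against B3LYP-D3(BJ)/def2-SVP, B3LYP/def2-SVP//B3LYP-D3(BJ)/def2-SVP moves the barrier, counted from the minimum at the reactant end of the path, by 0.4 kcal/mol, which counts as about the same, both in electronic energy in the gas phase.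

The remaining level changes functional and basis set at once. What does a single point there give? The saddle point now stands at a barrier of 63.0 kcal/mol in electronic energy above the minimum at the reactant end of the path at M06-2X/def2-TZVP//B3LYP-D3(BJ)/def2-SVP in the gas phase. For the two ends of the path there is a 50.6 kcal/mol reaction energy in electronic energy between the minima at the two ends of the path at M06-2X/def2-TZVP//B3LYP-D3(BJ)/def2-SVP in the gas phase. And the difference from the geometry's own level? Set against B3LYP-D3(BJ)/def2-SVP, M06-2X/def2-TZVP//B3LYP-D3(BJ)/def2-SVP raises the barrier, counted from the minimum at the reactant end of the path, by 2.1 kcal/mol, both in electronic energy in the gas phase.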